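`C[C:1]1=[CH:6][C:7](=O)[C@:4]1(C)F`

Note to self on this one: read the drawing before anything else. C4 is a ring carbon carrying a methyl group and a fluorine atom, and its ring neighbours are C1 and the carbonyl carbon C7. C1 carries the other methyl group and is doubly bonded to C6, which bears one hydrogen. C7 sits between C6 and C4. The ring has four atoms, all of them carbon. The step as drawn: `C[C:1]1=[CH:6][C:7](=O)[C@:4]1(C)F>>C/[C:1]([CH:6]=[C:7]=O)=[C:4](\C)F`.

The step drawn here, read from left to right, is an electrocyclic ring opening of a cyclobutenone to a vinylketene.

Reading the two sides against each other: C7-C4 breaks, C1-C4 rises to a double bond, C7-C6 rises to a double bond, and C6-C1 drops to a single bond. C7 keeps its oxygen, and the right-hand structure has no ring.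

From the structures one would expect a four-electron conrotatory motion, with C4 turning as its bond to C7 stretches. The forecaster reasoned that the methyl group and the fluorine atom on C4 would turn in opposite senses, one inward toward the emerging ketene and one outward. The forecaster inferred from the cis methyl groups of the right-hand structure that the fluorine would turn inward and the methyl outward. The forecaster argued that a fluorine atom with lone pairs should strongly prefer the outward sense. An outward fluorine could let a lone pair mix favorably with the low-lying antibonding combination. An inward fluorine would push its lone pairs into repulsive overlap with the breaking sigma bond and the developing pi system. The forecaster concluded that forcing the fluorine inward would raise the barrier above that of the parent cyclobutenone. The outward methyl group should give back only a small stabilization. The forecaster judged that the carbonyl should make this ring open more readily than a plain cyclobutene, and that the inward fluorine penalty would outweigh that advantage. The transition state should be central, with the bond stretch and the rotation roughly midway. The motion was expected to run as a single smooth stage through one saddle.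

Now the path itself, read from the reactant end toward the product end. Unless something else is named, an energy here is an electronic energy at B3LYP-D3(BJ)/def2-SVP in the gas phase, and a barrier is counted from the minimum at the reactant end of the path. Bond orders are Wiberg bond orders in the IAO basis and charges are IAO charges.

The bond to watch along the way is C7-C4. At 6% of the stretch of the path in which the bonds change the electronic energy at B3LYP-D3(BJ)/def2-SVP in the gas phase is 17.7 kcal/mol above the minimum at the reactant end of the path, with C7-C4 at 1.69 Å (bond order 0.82).

Then back to C7-C4 further up the path. At 50% of that stretch the energy is 34.5 kcal/mol, with C7-C4 at 2.06 Å (bond order 0.46).

The point at 50% of that stretch is not the path's end: its energy stands 37.7 kcal/mol above the minimum at the product end of the path. The calculation gives a -3.2 kcal/mol reaction energy in electronic energy between the minima at the two ends of the path at B3LYP-D3(BJ)/def2-SVP in the gas phase.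

Where does the transition state lie? The transition state comes at 56% of the stretch of the path in which the bonds change. The blind forecast that the transition state would be central holds: judged by how far the bond changes have come, the transition state is central.

How high is that saddle? The climb comes out as a barrier of 34.9 kcal/mol in electronic energy above the minimum at the reactant end of the path at B3LYP-D3(BJ)/def2-SVP in the gas phase. Right beside it stands a barrier of 38.7 kcal/mol in electronic energy above the minimum at the reactant end of the path at ωB97M-V/def2-TZVP//B3LYP-D3(BJ)/def2-SVP in the gas phase. On the height, the blind forecast of 38.0 kcal/mol for the barrier in electronic energy above the minimum at the reactant end of the path at B3LYP-D3(BJ)/def2-SVP in the gas phase was 3.1 kcal/mol too high. As for the course of the path, the blind forecast that the path would run in one stage holds: along the path the bonds change in one stage.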